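On seeing `c1ccc(-[c:2]2o[cH:1][cH:4][cH:7]2)cc1.FC(F)[CH:6]=[O:3]>>FC(F)[C@H:6]1[C@@H:1]2O[C@@:2](c3ccccc3)([CH:7]=[CH:4]2)[O:3]1`, the forecaster reasoned that the two fluorines would pull electron density from the carbonyl carbon C6. The step drawn here, read from left to right, is a hetero-Diels-Alder reaction of a diene with a heterodienophile. Partner A is `c1ccc(-[c:2]2[cH:7][cH:4][cH:1]o2)cc1`, which bears C1, C2, C4 and C7, and partner B is `[O:3]=[CH:6]C(F)F`, which bears O3 and C6. In the drawing, C1 is the end of the diene that carries hydrogen, C2 is the end that carries the phenyl group, and the ring oxygen is bonded to both. Across the step as drawn, C1-C6 and C2-O3 form, C4-C7 rises to a double bond, and C1-C4, C7-C2 and C6-O3 each drop to a single bond. The product therefore has the ring oxygen and O3 both on C2.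

The forecaster judged C6 to be the most electrophilic site. The forecaster concluded that the unsubstituted end C1 should reach C6 first. It expected C1-C6 to be the short one of the two distances at the saddle point. The phenyl group on C2 was thought to delocalize positive charge developing there as the ring oxygen's lone pair was drawn in. The forecaster reasoned that this would let the carbon-oxygen bond lag, and that O3 would be a poor nucleophile toward a carbon already stabilized. C2-O3 was therefore expected to stay long at the saddle point.

On the energy, the forecaster reasoned that the ring would be a reluctant diene because it would give up a stabilization of its own. It reasoned that a carbonyl group would be a weaker dienophile than an alkene. The forecaster thought that the electron-poor aldehyde and the electron-rich aryl ring would narrow the orbital gap somewhat, but it expected the step to stay demanding. The forecaster reasoned that the product would be only modestly stabilized relative to the reactants. It concluded that with one forming bond short and the other long the saddle point should sit in the middle of the path.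

The calculation can now be taken item by item. The setting, unless another is named: electronic energy with zero-point energy, ωB97M-V/def2-TZVP//B3LYP-D3(BJ)/def2-SVP, the gas phase, with a barrier measured from the separated molecules. The frontier orbitals of the separate molecules come into view with the HOMO of partner A at -5.8 eV at B3LYP-D3(BJ)/def2-SVP and the LUMO of partner B at -1.9 eV at B3LYP-D3(BJ)/def2-SVP. The gap from the HOMO of partner A to the LUMO of partner B at B3LYP-D3(BJ)/def2-SVP, 3.8 eV, is smaller than the gap from the HOMO of partner B to the LUMO of partner A at B3LYP-D3(BJ)/def2-SVP, 6.8 eV. The path runs in one stage. The transition state on this path is endo, with the difluoromethyl group as the reference group, and its reacting atoms form a ring of six atoms. Reaching that transition state costs a barrier of 17.3 kcal/mol in electronic energy with zero-point energy above the separated molecules at ωB97M-V/def2-TZVP//B3LYP-D3(BJ)/def2-SVP in the gas phase. The blind forecast of 27.0 kcal/mol for the barrier in electronic energy with zero-point energy above the separated molecules at ωB97M-V/def2-TZVP//B3LYP-D3(BJ)/def2-SVP in the gas phase lies 9.7 kcal/mol over the calculated value. Across the whole step the calculation has a reaction energy of 0.3 kcal/mol in electronic energy with zero-point energy between the separate, relaxed molecules of the two sides at ωB97M-V/def2-TZVP//B3LYP-D3(BJ)/def2-SVP in the gas phase.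

The geometry comes next, and the closed product provides the yardstick, with a C1-C6 distance of 1.57 Å at the product end of the path and a C2-O3 distance of 1.46 Å. The optimised saddle point has a C1-C6 distance of 1.77 Å at the transition state. The forecast of 2.02 Å for C1-C6 is 0.25 Å longer than the calculated value. The carbon-oxygen contact in the same structure comes to a C2-O3 distance of 2.07 Å. The forecast of 2.40 Å for C2-O3 is 0.33 Å longer than the calculated value.

Distances are one measure of the event, and bond orders are another. The bond orders are of Wiberg's kind, in the IAO basis and the charges are IAO charges, at B3LYP-D3(BJ)/def2-SVP. The two forming bonds show a C1-C6 bond order of 0.67 at the transition state and a C2-O3 bond order of 0.32. Along the carbon chain of the diene the saddle point has a C4-C7 bond order of 1.66, a C1-C4 bond order of 1.14 and a C7-C2 bond order of 1.19. The carbonyl group of partner B keeps a C6-O3 bond order of 1.29. C1-C6 has made 71% of its change in bond order, and C2-O3 has made 36% of its change in bond order. Along the path C2-O3 lags behind C1-C6, and the pair has a synchronicity of 0.67 at the transition state. The two forming bonds have made 54% of their change in bond order on average at the transition state. The blind forecast that the transition state would be central holds: the transition state is central.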